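The bond to be made in `Fc1c(F)c(F)c([C:11](=[CH2:4])/[CH:6]=[CH:8]\[CH:10]=[CH:3]/[CH3:2])c(F)c1F>>Fc1c(F)c(F)c(/[C:11]([CH3:4])=[CH:6]/[CH:8]=[CH:10]\[CH:3]=[CH2:2])c(F)c1F` is H2-C4, and the bond to be broken is H2-C2. As drawn, from left to right, this step is a [1,7]-sigmatropic hydrogen shift. The reactant `[CH2:4]=[C:11](/[CH:6]=[CH:8]\[CH:10]=[CH:3]/[CH3:2])c1c(F)c(F)c(F)c(F)c1F` is an open-chain triene with seven carbon atoms in a row: C2, C3, C10, C8, C6, C11 and C4. Its three double bonds are C3-C10, C8-C6 and C11-C4, and they alternate with the single bonds C2-C3, C10-C8 and C6-C11. At one end of the chain, C2 is a methyl carbon that bears H2 and two further hydrogens. At the opposite end, C4 is a methylene carbon with two hydrogens, doubly bonded to C11. C11 also carries a pentafluorophenyl group, a six-membered carbon ring with five fluorine atoms, and none of the bonds of this ring changes. C3, C10, C8 and C6 each bear one hydrogen. The C8-C6 double bond is drawn cis, with C11 and C10 on the same side, and the C3-C10 double bond is drawn cis, with C8 and C2 on the same side. As H2 passes from C2 to C4, C2-C3, C10-C8 and C6-C11 each rise to a double bond, while C3-C10, C8-C6 and C11-C4 each drop to a single bond. The product `[CH2:2]=[CH:3]/[CH:10]=[CH:8]\[CH:6]=[C:11](/[CH3:4])c1c(F)c(F)c(F)c(F)c1F` has a new methylene end at C2 and a new methyl group at C4, which now bears the former H2. C11 now bears this methyl group, the pentafluorophenyl group and a double bond to C6. Geometries from B3LYP-D3(BJ)/def2-SVP; on them electronic energies in the gas phase, barriers from the reactant at its lowest located minimum. This step's barrier reads 20.1 kcal/mol at B3LYP/def2-SVP and 19.1 kcal/mol at B3LYP-D3(BJ)/def2-SVP, a move by -1.0 kcal/mol. The class's own record, 210 steps computed alike: a median move of -2.5 kcal/mol, eight of ten from -4.8 kcal/mol to -1.0 kcal/mol: this step lies at the upper edge of that span. A next step of this class computed alike: its barrier at B3LYP/def2-SVP plus the class's median, give or take 2.3 kcal/mol, is what to expect at B3LYP-D3(BJ)/def2-SVP: it held in eight of ten or more of these steps. For this step too the sum came within the allowance: 17.6 kcal/mol, 1.5 kcal/mol from its barrier at B3LYP-D3(BJ)/def2-SVP; with nothing added the two barriers lie 1.0 kcal/mol apart; this step is itself among the 210 steps counted.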